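Which way round does the new ring close when this nitrile oxide meets this alkyne, and how high is the barrier each way?

Good question, and the drawings take us a fair distance. Take the nitrile oxide, `Fc1cccc([C:7]#[N+:9][O-:8])c1`. C7 carries the fluorophenyl ring and is bonded to N9, and N9 is bonded to O8. N9 has the positive formal charge and O8 the negative one. Now the alkyne, `C[C:4]#[C:2]CO`. The triple bond joins C2 and C4. C4 carries a methyl group and C2 carries a hydroxymethyl group, so each alkyne carbon has a substituent.

C7 and O8 must each bond to one alkyne carbon, and that leaves two ways of joining the molecules. Path 2 is drawn `Fc1cccc([C:7]#[N+:9][O-:8])c1.C[C:4]#[C:2]CO>>C[c:4]1[o:8][n:9][c:7](-c2cccc(F)c2)[c:2]1CO`. In it C7-C2 forms and O8-C4 forms. Path 1 is drawn `Fc1cccc([C:7]#[N+:9][O-:8])c1.C[C:4]#[C:2]CO>>C[c:4]1[c:7](-c2cccc(F)c2)[n:9][o:8][c:2]1CO`. In it C7-C4 forms and O8-C2 forms. Each way gives a five-membered ring with the fluorophenyl ring on C7. The product of path 2 is `C[c:4]1[o:8][n:9][c:7](-c2cccc(F)c2)[c:2]1CO`, with the methyl-bearing C4 bonded to O8. The product of path 1 is `C[c:4]1[c:7](-c2cccc(F)c2)[n:9][o:8][c:2]1CO`, with the hydroxymethyl-bearing C2 bonded to O8.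

What could tell the two apart? A forecaster looked at these structures with no numbers in hand. The forecaster reasoned that the bias would have to come from small differences between the two substituted alkyne carbons. It thought that C7, with its fluorophenyl ring, would sit more comfortably against C4 than against C2. The forecaster argued that this would favour path 1. It also reasoned that the methyl group would place a somewhat larger frontier coefficient on C2. The forecaster argued that this would favour path 2. The forecaster pictured the hydroxyl group on path 1 folding over to attract the incoming O8, and it thought that this contact would add to the first effect. The forecaster judged that the electronic preference for path 2 would be the weakest of the three, and it expected that path 1 would have the lower barrier. It also guessed a size for the gap.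

The level is ωB97M-V/def2-TZVP//B3LYP-D3(BJ)/def2-SVP in the gas phase, the energies are given in electronic energy and a barrier is counted from the separated molecules, unless something else is named. As to the direction of the choice, the blind forecast that path 1 would have the lower barrier holds: the barrier in electronic energy above the separated molecules at ωB97M-V/def2-TZVP//B3LYP-D3(BJ)/def2-SVP in the gas phase on path 1, 13.7 kcal/mol, is lower than that on path 2, 15.0 kcal/mol. The blind forecast of 1.5 kcal/mol for the gap by which path 1 would lie below the other, both barriers taken in electronic energy above the separated molecules at ωB97M-V/def2-TZVP//B3LYP-D3(BJ)/def2-SVP in the gas phase, came out 0.2 kcal/mol too large, which counts as a hit. In the calculation, the barrier in electronic energy above the separated molecules at ωB97M-V/def2-TZVP//B3LYP-D3(BJ)/def2-SVP in the gas phase of path 2 lies 1.3 kcal/mol above that of path 1. Path 1 is favoured over path 2, of the paths computed.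

Now let us walk along each path to its saddle point. At the transition state of each path the reacting atoms form a ring of five atoms. How far have the new bonds come there? By bond order is meant the Wiberg bond order in the IAO basis, at B3LYP-D3(BJ)/def2-SVP. On path 2 the optimised structure has lengths of 2.23 Å for C7-C2 and 2.32 Å for O8-C4 at the transition state of path 2. C7-C2 has covered 21% of the way to its product bond order, and O8-C4 has covered 17% of the way to its product bond order. Path 1 has lengths of 2.20 Å for C7-C4 and 2.38 Å for O8-C2 at the transition state of path 1. C7-C4 has covered 23% of the way to its product bond order, and O8-C2 has covered 17% of the way to its product bond order. Reading the two paths by position, the transition state is early in both paths.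

You can also look at the same two barriers with the method used for the geometries. There, the barrier in electronic energy above the separated molecules at B3LYP-D3(BJ)/def2-SVP in the gas phase on path 1, 9.0 kcal/mol, is lower than that on path 2, 11.3 kcal/mol.

That leaves the two products we drew at the start. Comparing them with the starting molecules, the reaction energy in electronic energy between the separate, relaxed molecules of the two sides at ωB97M-V/def2-TZVP//B3LYP-D3(BJ)/def2-SVP in the gas phase on path 2, -86.2 kcal/mol, is lower than that on path 1, -82.9 kcal/mol.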